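You asked which bonds form and which break, and the step itself holds the answer: `[CuH:3]<-1<-2(<-[P](C)(C)CCC[P]1(C)C)<-[CH:1](=[CH2:4]2)Cc1cc(OC)c2OCN(Cc3ccco3)Cc2c1>>[Cu:3]<-1([CH2:4][CH2:1]Cc2cc3CN(COc3c(OC)c2)Cc2ccco2)<-[P](CCC[P]1(C)C)(C)C`. By the drawing, C1-H3 forms, and Cu3-H3 and Cu3-C1 break. As drawn, the step is an insertion of an alkene into a copper-hydrogen bond that leaves copper on the end carbon.

Start at the metal. At the start Cu3 carries bis(dimethylphosphino)propane. Its two phosphorus atoms both sit on Cu3, each with two methyl groups, and with the propane bridge they close a six-membered ring around the metal. Cu3 also carries H3 directly, and it holds the alkene C1-C4 side-on. C4 is the bare end of that alkene, with two hydrogens of its own, while C1 has one hydrogen and a methylene that leads to the rest of the molecule. That rest is a benzene ring fused to a six-membered ring containing oxygen and nitrogen; the benzene ring carries a methoxy group, and the nitrogen carries a furan ring through a methylene. None of these outer groups changes a bond in this step: the moving atom is H3, and the atoms that take part with it are Cu3, C1 and C4. Keep your eye on those four. The origin of both energies and geometries is the neural network potential OrbMol v2; the potential was trained to reproduce ωB97M-V/def2-TZVPD, and geometries and energies carry a correction from a small network, which learned at that level from related steps but from none that leave copper on the end carbon.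

Now, what does the drawing leave open? Which carbon takes H3, and who decided that? The drawing set the direction of addition, the calculation did not find it, and the direction that puts Cu3 on C1 is not told here. Could another group of the molecule take the hydride before the alkene does? Whether the hydride would take another group of the molecule first was not examined. Which spin state does the complex carry? All three points were treated with paired spins, as a singlet.

Now the shape. Follow H3 from the metal to the carbon. Cu3-H3 moves from 1.59 Å in the first minimum to 1.62 Å at the transition state, and C1-H3 comes to 1.66 Å at the transition state. Then follow the alkene and its hold on the metal. In the first minimum Cu3-C1 is 2.22 Å, at the transition state 2.12 Å, and in the first minimum C1-C4 is 1.35 Å, at the transition state 1.42 Å. Bond lengths at the end are not given, as too few were checked.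

Last come the energies. Counting starts at the first minimum, in gas-phase electronic energy. The path crosses a saddle point 10.3 kcal/mol above the start. The barrier belongs to one starting conformer. Counted from the start, the final form is 16.1 kcal/mol lower. Zero-point energy is not part of the electronic energies, and a hydrogen moves in this step.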